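`CC/[CH:7]=[N+:4](/C)[O-:2].C[C:3](C=O)=[CH2:6]`

Two bonds have to be made in this step, C7-C6 and O2-C3: `CC/[CH:7]=[N+:4](/C)[O-:2].C[C:3](C=O)=[CH2:6]>>CC[C@@H:7]1[N:4](C)[O:2][C@@:3](C)(C=O)[CH2:6]1`. As drawn, from left to right, this step is a 1,3-dipolar cycloaddition of a nitrone to an alkene. No atom leaves either molecule. C7-N4 drops to a single bond, and C6-C3 drops to a single bond.

Now the drawing, as I would read it before planning anything. C7 carries the ethyl group and a hydrogen, and N4 carries its methyl group and O2. On the other partner, C6 is the bare methylene end, while C3 carries a methyl group and the formyl group. Once C7-C6 and O2-C3 are in place, the atoms O2, N4, C7, C6 and C3 make a five-membered ring. The drawn product has two stereocentres, C7 and C3.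

So what do I want to know about this pair? How high is the barrier? How much energy comes out over the whole step? And how far do those numbers differ from one level to another?

The saddle point and the minima on both sides were optimised at B3LYP-D3(BJ)/def2-SVP in the gas phase. The transition state is endo, with the formyl group s-cis to the reacting double bond beside it. Every other level here is a single point on those same structures, with no new optimisation.

For what comes next, unless something else is named, an energy here is an electronic energy at B3LYP-D3(BJ)/def2-SVP in the gas phase and a barrier is counted from the separated molecules. Getting to the saddle point costs a barrier of 3.4 kcal/mol at B3LYP-D3(BJ)/def2-SVP in the gas phase, in electronic energy, above the separated molecules. The whole step comes with a -26.1 kcal/mol reaction energy at B3LYP-D3(BJ)/def2-SVP in the gas phase, in electronic energy, between the separate, relaxed molecules of the two sides.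

Take the basis set alone next, leaving the functional as it was. The saddle point now stands at a barrier of 10.0 kcal/mol at B3LYP-D3(BJ)/def2-TZVP//B3LYP-D3(BJ)/def2-SVP in the gas phase, in electronic energy, above the separated molecules. From the starting pair to the ring, the calculation has a -18.6 kcal/mol reaction energy at B3LYP-D3(BJ)/def2-TZVP//B3LYP-D3(BJ)/def2-SVP in the gas phase, in electronic energy, between the separate, relaxed molecules of the two sides. In electronic energy in the gas phase, the change from B3LYP-D3(BJ)/def2-SVP to B3LYP-D3(BJ)/def2-TZVP//B3LYP-D3(BJ)/def2-SVP raises the barrier, counted from the separated molecules, by 6.6 kcal/mol.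

Then the functional changes, and the basis set stays the one used for the optimisation. This time the step carries a barrier of 5.6 kcal/mol at ωB97X-D/def2-SVP//B3LYP-D3(BJ)/def2-SVP in the gas phase, in electronic energy, above the separated molecules. Its overall energy change is a -33.5 kcal/mol reaction energy at ωB97X-D/def2-SVP//B3LYP-D3(BJ)/def2-SVP in the gas phase, in electronic energy, between the separate, relaxed molecules of the two sides. In electronic energy in the gas phase, the change from B3LYP-D3(BJ)/def2-SVP to ωB97X-D/def2-SVP//B3LYP-D3(BJ)/def2-SVP raises the barrier, counted from the separated molecules, by 2.2 kcal/mol.

Last comes a level that differs in both functional and basis set. The saddle point there has a barrier of 9.4 kcal/mol at ωB97X-D/6-311+G(d,p)//B3LYP-D3(BJ)/def2-SVP in the gas phase, in electronic energy, above the separated molecules. For the whole step, the computed value is a -28.5 kcal/mol reaction energy at ωB97X-D/6-311+G(d,p)//B3LYP-D3(BJ)/def2-SVP in the gas phase, in electronic energy, between the separate, relaxed molecules of the two sides. In electronic energy in the gas phase, the change from B3LYP-D3(BJ)/def2-SVP to ωB97X-D/6-311+G(d,p)//B3LYP-D3(BJ)/def2-SVP raises the barrier, counted from the separated molecules, by 6.0 kcal/mol.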